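Which bonds have to be made and which broken in `O=[C:4]1[CH2:3][C:8](c2ccccn2)=[C:1](C(F)(F)F)[CH2:9][O:6]1>>O=[C:4]=[O:6].FC(F)(F)[C:1]([C:8](c1ccccn1)=[CH2:3])=[CH2:9]`? C3-C4 and C9-O6 break, and between atoms that start apart no new bond is made. Where do you find those two bonds? Take the reactant, `O=[C:4]1[CH2:3][C:8](c2ccccn2)=[C:1](C(F)(F)F)[CH2:9][O:6]1`, and walk round its ring: C4, C3, C8, C1, C9, O6, and back to C4. That makes six ring atoms, five carbons and one oxygen. As drawn, from left to right, this step is a retro-hetero-Diels-Alder loss of carbon dioxide from a 3,6-dihydro-2-pyranone to a diene.

Now let us go through it atom by atom. C4 is the carbonyl carbon: it carries an oxygen outside the ring through a double bond, and it is joined to O6 inside the ring through a single bond. C4 and O6 are therefore part of a cyclic ester group. C3 is a methylene carbon between C4 and C8. C9 is a methylene carbon as well, between C1 and O6. The one carbon-carbon double bond of the ring joins C8 and C1.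

What do those two alkene carbons carry? C8 bears a pyridine ring, attached through the carbon next to the pyridine nitrogen. C1 bears the trifluoromethyl group. Each of the two carbons has one such substituent, and C3 and C9 carry hydrogens alone.

What leaves? C4 departs with both of its oxygens, the carbonyl oxygen and O6, as carbon dioxide, `O=[C:4]=[O:6]`. O6-C4 rises to a double bond. And what stays behind? A chain of four carbons, C3, C8, C1 and C9, which is the diene `[CH2:3]=[C:8]([C:1](=[CH2:9])C(F)(F)F)c1ccccn1`. C3-C8 rises to a double bond, C1-C9 rises to a double bond, and C8-C1 drops to a single bond.

Where do the groups end up? The pyridine ring stays on C8 and the trifluoromethyl group stays on C1, and these are the two inner carbons of the diene. C3 and C9 become its two methylene ends. Look once more at the ring of the reactant: C4 and O6 are neighbours, and the two breaking bonds lie on either side of that pair, a carbon-carbon bond on one side and a carbon-oxygen bond on the other.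

How far a bond has come means the share that it has made of its change in Wiberg bond order between the path's two ends; energies are electronic, at B3LYP-D3(BJ)/def2-SVP, in the gas phase, counted from the minimum at the reactant end of the path. This step's barrier is 37.3 kcal/mol and its reaction energy -3.1 kcal/mol. The saddle point in numbers: C3-C4 1.75 Å (bond order 0.63) and C9-O6 2.20 Å (bond order 0.27). 53%: so far, on the mean, the two breaking bonds have come at the saddle point; over 494 steps of the class, computed alike, the median is 53%, and the middle eight tenths run from 50% to 56%: this step lies inside that span. Up to a reaction energy of -0.4 kcal/mol, their median, these steps make up the half with the lower reaction energies, with saddle points at a median of 53%; the other half at 54%: within a point of each other: in this class the two halves do not part; this step is of the half with the lower reaction energies. Three classes computed alike, in the order of their median reaction energies, each with that median and with the median of how far the bonds have come at its saddle points: 292 steps of the kind a [4+2] cycloaddition of an alpha-oxoketene with an alkyne to a 4H-pyran-4-one: -58.4 kcal/mol, 24%; 195 steps of the kind a rearrangement of an isocyanide to a nitrile: -19.3 kcal/mol, 61%; this step's own class, 494 steps: -0.4 kcal/mol, 53%. In 0 of every 100 steps of this step's class the bond that stands in C3-C4's place is further along at the saddle point than the one in C9-O6's, in 100 the other way round; in 0 the two are level or no call can be made; in this step C9-O6 is the further along. Within 3 points of the median of this step's class: there lie eight of ten or more of its steps, and so much a next step of the class has to allow for.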